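The forecaster's first thought on seeing `COCC[S:6]C.C[CH2:4][Cl:9]>>COCC[S@@+:6](C)[CH2:4]C.[Cl-:9]` went to the sulfur and to the carbon that carries chlorine. The step drawn here, read from left to right, is a bimolecular alkylation of a sulfide by an alkyl halide to a sulfonium salt. Partner A is `COCC[S:6]C`, which bears S6, and partner B is `C[CH2:4][Cl:9]`, which bears C4 and Cl9. The drawn product has a positive charge on sulfur, and the chlorine leaves as a chloride anion. S6-C4 forms and C4-Cl9 breaks in the same step.

How high would a forecast from the structures place the barrier? The forecaster reasoned that S6 would attack C4 from the side opposite Cl9. The ether oxygen, two carbons removed from S6, should lower the nucleophilicity of the sulfur slightly. The forecaster judged C4 an unactivated primary carbon with a methyl group on it. Charge would separate along the path, and the polar medium should compensate for that cost incompletely. The forecaster inferred a figure for the barrier above the complex from these points.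

What shape would the transition state have? The forecaster expected C4-Cl9 and S6-C4 to be stretched there by comparable amounts. The forecaster concluded that the transition state would be late because the separation of charge would cost energy.

Now the calculation, starting with the geometry of the saddle point. The path runs in one stage, and the saddle point has a single imaginary frequency of 370i cm-1. The three reacting atoms make an angle S6-C4-Cl9 of 161° at the transition state.

What happens to the bond to chlorine? It begins with C4-Cl9 at 1.84 Å at the reactant end of the path, and the optimised saddle point has C4-Cl9 at 2.44 Å at the transition state. The forecast of 2.35 Å for C4-Cl9 proved 0.09 Å too short, which counts as a hit.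

And the bond to sulfur? The product end supplies the reference, S6-C4 at 1.83 Å at the product end of the path, and the saddle point has S6-C4 at 2.54 Å at the transition state. The forecast of 2.30 Å for S6-C4 proved 0.24 Å too short.

Where does the saddle point stand between the two ends of the path? Bond orders are Wiberg bond orders in the IAO basis and charges are IAO charges, at B3LYP-D3(BJ)/ma-def2-SVP (with p functions on hydrogen). The calculation assigns a bond order of 0.37 for S6-C4 at the transition state and a bond order of 0.40 for C4-Cl9. S6-C4 has covered 39% of the way to its product bond order, and C4-Cl9 has covered 59% of the way to its product bond order. The two forming and breaking bonds have made 49% of their change in bond order on average, with a synchronicity of 0.79 at the transition state. The blind forecast that the transition state would be late does not hold: the transition state is central.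

Which way does the charge travel? Cl9 begins with -0.19 e on Cl9 at the reactant end of the path and reaches -0.69 e on Cl9 at the transition state. S6 begins with 0.02 e on S6 at the reactant end of the path and reaches 0.24 e on S6 at the transition state. Counted by molecule, partner A has given up 0.30 e of charge at the transition state, and partner B has taken up 0.30 e of charge at the transition state.

Which pairing of frontier orbitals suits that direction of travel? The gap from the HOMO of partner A to the LUMO of partner B at B3LYP-D3(BJ)/ma-def2-SVP (with p functions on hydrogen), 6.4 eV, is smaller than the gap from the HOMO of partner B to the LUMO of partner A at B3LYP-D3(BJ)/ma-def2-SVP (with p functions on hydrogen), 8.6 eV.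

What does the climb cost? What follows is electronic energy at ωB97M-V/def2-TZVP on geometries from B3LYP-D3(BJ)/ma-def2-SVP (with p functions on hydrogen) in a conductor-like polarizable continuum model of acetonitrile, with each barrier counted from the complex of the two partners, wherever nothing else is named; the geometries were optimised in that medium too. Taking the saddle point apart into its two partners, the electronic distortion energy of partner A at B3LYP-D3(BJ)/ma-def2-SVP (with p functions on hydrogen) in a conductor-like polarizable continuum model of acetonitrile, 0.3 kcal/mol, is smaller than that of partner B, 25.1 kcal/mol. The 0.3 kcal/mol of electronic energy to distort partner A, the 25.1 kcal/mol of electronic energy to distort partner B and the electronic interaction energy of -12.2 kcal/mol between them add up to the barrier of 13.2 kcal/mol in electronic energy above the separated molecules at B3LYP-D3(BJ)/ma-def2-SVP (with p functions on hydrogen) in a conductor-like polarizable continuum model of acetonitrile.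

Two figures remain for the step as a whole. Between its two ends the path has a reaction energy of -2.6 kcal/mol at ωB97M-V/def2-TZVP//B3LYP-D3(BJ)/ma-def2-SVP (with p functions on hydrogen) in a conductor-like polarizable continuum model of acetonitrile, in electronic energy, between the minima at the two ends of the path. The climb itself comes out as a 25.7 kcal/mol barrier at ωB97M-V/def2-TZVP//B3LYP-D3(BJ)/ma-def2-SVP (with p functions on hydrogen) in a conductor-like polarizable continuum model of acetonitrile, in electronic energy, above the complex of the two partners. The blind forecast of 24.0 kcal/mol for the barrier in electronic energy above the complex of the two partners at ωB97M-V/def2-TZVP//B3LYP-D3(BJ)/ma-def2-SVP (with p functions on hydrogen) in a conductor-like polarizable continuum model of acetonitrile proved 1.7 kcal/mol too low, which counts as a hit.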